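In `CC(C)/[CH:5]=[S+:4]/[O-:8].Clc1cccc([CH:6]=[CH2:1])c1>>CC(C)[C@H:5]1[S:4][O:8][C@@H:6](c2cccc(Cl)c2)[CH2:1]1`, an isopropyl group stands on C5 of the sulfine, next to S4 and its oxygen O8, and a meta-chlorophenyl ring stands on C6 of the alkene, whose other carbon, C1, is a methylene end. As drawn, from left to right, this step is a 1,3-dipolar cycloaddition of a sulfine (a thiocarbonyl oxide) to an alkene. As drawn, C5-C1 and O8-C6 form, and the product holds a five-membered ring of C5, S4, O8, C6 and C1. C5-S4 drops to a single bond, and C1-C6 drops to a single bond.

The forecaster reasoned that the sulfine was a less reactive dipole than other common dipoles. The forecaster assumed that the alkene was unactivated. It expected both points to weigh on the barrier. The forecaster reasoned that a weak carbon-sulfur pi bond and a carbon-carbon pi bond would give way to two sigma bonds. It expected the sulfur-oxygen linkage to remain. The forecaster concluded that the step would run strongly downhill.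

Two questions remain: how high the saddle point stands, and where the step ends. For what follows, barriers are counted from the separated molecules; unless something else is named they are given in electronic energy, in the gas phase, at ωB97M-V/def2-TZVP//B3LYP-D3(BJ)/def2-SVP. At the saddle point the reacting atoms form a ring of five atoms, and the path is endo. For this path the calculation gives a 15.3 kcal/mol barrier in electronic energy above the separated molecules at ωB97M-V/def2-TZVP//B3LYP-D3(BJ)/def2-SVP in the gas phase. The blind forecast of 15.0 kcal/mol for the barrier in electronic energy above the separated molecules at ωB97M-V/def2-TZVP//B3LYP-D3(BJ)/def2-SVP in the gas phase came out 0.3 kcal/mol too low, which counts as a hit.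

The height of one saddle point also depends on the level used to evaluate it. Across the levels on hand, the barrier in electronic energy above the separated molecules in the gas phase, always with the saddle point and the minima on both sides as optimised at B3LYP-D3(BJ)/def2-SVP, comes to 3.5 kcal/mol at B3LYP-D3(BJ)/def2-SVP, 11.7 kcal/mol at B3LYP-D3(BJ)/def2-TZVP, 3.3 kcal/mol at PBE0-D3(BJ)/def2-SVP, 12.4 kcal/mol at ωB97X-D/6-311+G(d,p) and 15.3 kcal/mol at ωB97M-V/def2-TZVP. Beside that list, going from B3LYP-D3(BJ)/def2-SVP to B3LYP-D3(BJ)/def2-TZVP//B3LYP-D3(BJ)/def2-SVP, in electronic energy in the gas phase, raises the barrier, counted from the separated molecules, by 8.1 kcal/mol. In the same comparison, going from B3LYP-D3(BJ)/def2-SVP to ωB97X-D/6-311+G(d,p)//B3LYP-D3(BJ)/def2-SVP, in electronic energy in the gas phase, raises the barrier, counted from the separated molecules, by 8.9 kcal/mol, and going from B3LYP-D3(BJ)/def2-SVP to PBE0-D3(BJ)/def2-SVP//B3LYP-D3(BJ)/def2-SVP, in electronic energy in the gas phase, moves the barrier, counted from the separated molecules, by 0.2 kcal/mol, which counts as about the same.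

Continuum media come last. Going from the gas phase to a conductor-like polarizable continuum model of acetonitrile at B3LYP-D3(BJ)/def2-SVP, in electronic energy, moves the barrier, counted from the separated molecules, by 1.0 kcal/mol, which counts as about the same, and going from the gas phase to the SMD (solvation model based on density) continuum model of acetonitrile at B3LYP-D3(BJ)/def2-SVP, in electronic energy, moves the barrier, counted from the separated molecules, by 0.9 kcal/mol, which counts as about the same. Going from the gas phase to a conductor-like polarizable continuum model of toluene at B3LYP-D3(BJ)/def2-SVP, in electronic energy, moves the barrier, counted from the separated molecules, by 0.5 kcal/mol, which counts as about the same, and going from the gas phase to the SMD (solvation model based on density) continuum model of toluene at B3LYP-D3(BJ)/def2-SVP, in electronic energy, raises the barrier, counted from the separated molecules, by 1.3 kcal/mol.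

The second question concerns the far side of the saddle point. The step closes with a reaction energy of -35.9 kcal/mol in electronic energy between the separate, relaxed molecules of the two sides at ωB97M-V/def2-TZVP//B3LYP-D3(BJ)/def2-SVP in the gas phase. As for the energy of the whole step, the blind forecast of -31.0 kcal/mol for the reaction energy in electronic energy between the separate, relaxed molecules of the two sides at ωB97M-V/def2-TZVP//B3LYP-D3(BJ)/def2-SVP in the gas phase came out 4.9 kcal/mol too high. The path itself has a reaction energy of -28.7 kcal/mol in electronic energy between the minima at the two ends of the path at ωB97M-V/def2-TZVP//B3LYP-D3(BJ)/def2-SVP in the gas phase. The geometry's own level has a reaction energy of -32.6 kcal/mol in electronic energy between the minima at the two ends of the path at B3LYP-D3(BJ)/def2-SVP in the gas phase.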